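Start with what sits where in the drawing: `O=[C:8]=[C:5](F)F.Fc1cccc(C[C:9]#[CH:1])c1>>O=[C:8]1[C:5](F)(F)[CH:1]=[C:9]1Cc1cccc(F)c1`. The left partner is `O=[C:8]=[C:5](F)F`, a ketene. C8 is the central carbon and carries the oxygen through a double bond; C5 is the outer carbon and carries both fluorines. The right partner is `[CH:1]#[C:9]Cc1cccc(F)c1`, a terminal alkyne. C1 is the end carbon and carries the lone hydrogen. C9 is the inner carbon and carries a methylene group, and that methylene leads on to a benzene ring with a fluorine in the meta position. So two fluorines sit directly on one reacting atom and the oxygen sits directly on another, while the ring fluorine stands several bonds away from anything that changes.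

Reading across the arrow, C5-C1 is a new bond and C8-C9 is a new bond. C5-C8 is drawn double on the left and single on the right, and C9-C1 is drawn triple on the left and double on the right. The product `O=[C:8]1[C:9](Cc2cccc(F)c2)=[CH:1][C:5]1(F)F` holds a four-membered ring. In that ring the carbonyl carbon C8 stands between C5, which keeps its two fluorines, and C9, which keeps its methylene group. C1 keeps its hydrogen and is now bonded to C5.

The step drawn here, read from left to right, is a [2+2] cycloaddition of a ketene with an alkyne to a cyclobutenone.

Two conventions come in here. What follows is electronic energy at B3LYP-D3(BJ)/def2-SVP in the gas phase, with each barrier counted from the complex of the two partners, wherever nothing else is named. The bond orders are of Wiberg's kind, in the IAO basis.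

Where does the transition state lie? The transition state lies at 17% of the stretch of the path in which the bonds change. C8-C9 and C5-C1 are the bonds to look at there: at 17% of the stretch of the path in which the bonds change, the electronic energy at B3LYP-D3(BJ)/def2-SVP in the gas phase is 9.7 kcal/mol above the complex of the two partners, with C5-C1 at 2.74 Å (bond order 0.10), C8-C9 at 1.92 Å (0.36).

How high is the barrier? The calculation gives a barrier of 9.7 kcal/mol at B3LYP-D3(BJ)/def2-SVP in the gas phase, in electronic energy, above the complex of the two partners. Beside it stands a barrier of 11.9 kcal/mol at ωB97M-V/def2-TZVP//B3LYP-D3(BJ)/def2-SVP in the gas phase, in electronic energy, above the complex of the two partners.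

How far have the two forming bonds come at the transition state? At the transition state the two forming bonds stand, on average, at 23% of their change in bond order; under 40% counts as early and over 60% as late, so it is early; the per cent of the stretch measures something else, the place on the way.

The path runs in two stages through a single transition state, with no minimum between them.

Do C5-C1 and C8-C9 change together or one after the other? Along the path C5-C1 lags behind C8-C9. Along that stretch, C8-C9 is half changed at 21% of the stretch of the path in which the bonds change, and C5-C1 is half changed at 65% of that stretch.

Look again at C5-C1 and C8-C9: at 98% of the stretch of the path in which the bonds change, the electronic energy at B3LYP-D3(BJ)/def2-SVP in the gas phase is 28.9 kcal/mol below the complex of the two partners, with C5-C1 at 1.63 Å (bond order 0.91), C8-C9 at 1.49 Å (0.96). From the point at 98% of that stretch the energy has 37.8 kcal/mol yet to fall to the minimum at the product end of the path. The calculation finds a reaction energy of -66.7 kcal/mol at B3LYP-D3(BJ)/def2-SVP in the gas phase, in electronic energy, between the minima at the two ends of the path.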